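Look at the groups on the reacting atoms in `CC[N+:8](=[CH2:5])[O-:9].C/[CH:1]=[N:6]/C>>CC[N:8]1[CH2:5][C@@H:1](C)[N:6](C)[O:9]1`: an ethyl group on N8, a methyl group on C1, another methyl group on N6, and two hydrogens on C5. The step drawn here, read from left to right, is a 1,3-dipolar cycloaddition of a nitrone to an imine. This way round is one of two ways in which these two partners could add; calculation alone does not settle which way such partners take in an experiment. What are the two molecules on the left? `[CH2:5]=[N+:8]([O-:9])CC` is the nitrone: C5 is a methylene end doubly bonded to N8, N8 bears a formal plus charge, and O9 bears a formal minus charge. `C/[CH:1]=[N:6]/C` is the imine, with a double bond between C1 and N6. And what do you have on the right? One molecule, `CC[N:8]1[CH2:5][C@@H:1](C)[N:6](C)[O:9]1`, with a ring of five atoms, N8, C5, C1, N6 and O9, and with both formal charges gone. C1 is a stereocentre there, bearing its methyl group and one hydrogen. Which bonds are new? Two bonds form: C5-C1 and O9-N6. Which bonds are gone? The two double bonds of the left side: C5-N8 drops to a single bond, and C1-N6 drops to a single bond. The geometries come from B3LYP-D3(BJ)/def2-SVP and stay the same at both levels; by reaction energy is meant the difference between the separate, relaxed molecules of the two sides; electronic energies in the gas phase are used throughout. From B3LYP/def2-SVP to B3LYP-D3(BJ)/def2-SVP this step's reaction energy goes from 9.1 kcal/mol to 2.9 kcal/mol; the shift is -6.2 kcal/mol. In this class, with 73 steps counted, shifts run from -8.5 kcal/mol to -6.2 kcal/mol in eight cases of ten, with a median of -7.5 kcal/mol; this step, not one of those counted, lies at the upper end of that span. For a further step in this class, take 7.5 kcal/mol off the value at B3LYP/def2-SVP, and the result estimates that step's reaction energy at B3LYP-D3(BJ)/def2-SVP, usually to within 1.3 kcal/mol, that span's farthest reach from its median; what the margin covers is the shift's spread among the counted steps, not the error of either level. Applied to this step, the rule turns 9.1 kcal/mol into 1.6 kcal/mol (less 7.5 kcal/mol); the calculation at B3LYP-D3(BJ)/def2-SVP has 2.9 kcal/mol; the two values lie 1.3 kcal/mol apart, inside the margin.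

How often such an estimate holds was counted on some computed cases of the class; for further cases it may hold less often.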